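`C=[C:1]=[N:2][CH:5]=[C:3](C)C`

Two methyl groups sit on C3, a methylene end is doubly bonded to C1, and C5 carries one hydrogen: `C=[C:1]=[N:2][CH:5]=[C:3](C)C>>C=[C:1]1[N:2]=[CH:5][C:3]1(C)C`. In this step a carbon-carbon bond forms, a carbon-nitrogen single bond becomes a double bond, a carbon-carbon double bond becomes a single bond and a carbon-nitrogen double bond becomes a single bond; the steps of its class, steps that start from one molecule, taken from a public data set and computed anew, all share this pattern of bonds between the same elements. Membership goes by the changing bonds and by which of them share an atom, not by what else the molecule bears; the largest member has 10 non-hydrogen atoms. The reactant is a single open-chain molecule: the methylene end, C1, N2, C5 and C3 are linked in that sequence, with double bonds at C1-N2 and C3-C5 and a single bond at C5-N2. C1 carries two double bonds and no hydrogen, and N2 has C1 and C5 as its neighbours and bears no hydrogen either. C1 and C3 are apart in the drawing, with N2 and C5 between them. The one new bond is C3-C1, which forms between those two carbons, and nothing breaks. C3-C5 drops to a single bond, C5-N2 rises to a double bond, and C1-N2 drops to a single bond. At the saddle point the reacting atoms form a ring of four atoms. The product is a four-membered ring of C1, N2, C5 and C3. C3 now bears four carbons, its two methyl groups and C1 and C5; C5 holds the double bond to N2; C1 is joined to N2 and C3 by single bonds and has the methylene end outside the ring. Geometries from B3LYP-D3(BJ)/def2-SVP; on them electronic energies in the gas phase, barriers from the minimum at the reactant end of the path. The barrier of this step: 44.1 kcal/mol at B3LYP/def2-SVP; 43.3 kcal/mol at B3LYP-D3(BJ)/def2-SVP; the move, -0.8 kcal/mol. In its class, 289 steps computed alike, the same change comes to -0.3 kcal/mol in the median and to between -0.8 kcal/mol and +0.1 kcal/mol in eight of ten: this step lies at the lower edge of that span. In the median the class hardly moves, by -0.3 kcal/mol: what matters is the allowance; take the barrier at B3LYP/def2-SVP of a next step computed alike and add the median of its class; the barrier at B3LYP-D3(BJ)/def2-SVP should lie within 0.5 kcal/mol of that: eight of ten or more of the counted steps lay inside. Taken as it is, this step's barrier at B3LYP/def2-SVP misses the one at B3LYP-D3(BJ)/def2-SVP by 0.8 kcal/mol; adding the median gives 43.8 kcal/mol and leaves 0.5 kcal/mol: within the allowance. The 289 steps counted include this step.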